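`CO/[CH:7]=[CH:2]/[CH:4]=[CH:1]/C.FC(F)(F)[CH:9]=[O:5]>>CO[C@@H:7]1[CH:2]=[CH:4][C@H:1](C)[C@@H:9](C(F)(F)F)[O:5]1`

`C/[CH:1]=[CH:4]/[CH:2]=[CH:7]/Cl.FC(F)(F)[CH:9]=[O:5]>>C[C@H:1]1[CH:4]=[CH:2][C@@H:7](Cl)[O:5][C@@H:9]1C(F)(F)F`

Read from left to right, both reactions drawn here are of one class: each is a hetero-Diels-Alder reaction of a diene with a heterodienophile.

The methoxy member has a methoxy group on C7 where the chloro member has a chlorine atom. Everything else is common to the two. The diene is a chain of four carbons, C7, C2, C4 and C1, with double bonds C2-C7 and C1-C4 and a methyl group on C1. Its partner is trifluoroacetaldehyde, with a carbon-oxygen double bond C9-O5 and a trifluoromethyl group on C9. In each reaction two new bonds form, C1-C9 and C7-O5, joining the two ends of the diene to the two atoms of the aldehyde's double bond. C9-O5, C1-C4 and C2-C7 each drop to a single bond, and C4-C2 rises to a double bond. No atom leaves either molecule. The group that varies sits directly on a reacting atom: C7 is one of the atoms that takes on a new bond. Each product is a six-membered ring of one oxygen and five carbons, in the order O5, C7, C2, C4, C1, C9. In that ring C7 is bonded to O5 and keeps its methoxy group or chlorine atom, the methyl group stays on C1, and the trifluoromethyl group stays on C9.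

Electronic energy and the gas phase hold for every barrier here; each structure is the one optimised at B3LYP-D3(BJ)/def2-SVP, whatever the level of its energy; at 1.0 kcal/mol or less a gap counts as too close to call; for either member a barrier is the height above the separated molecules. Each member's transition state is the exo one; the endo paths are not compared here.

The methoxy member's barrier stands at 13.5 kcal/mol and the chloro member's at 21.4 kcal/mol at B3LYP/def2-SVP; between the two lies a gap of 7.9 kcal/mol, the methoxy member being the lower.

The barriers at B3LYP-D3(BJ)/def2-SVP are 5.1 kcal/mol for the methoxy member and 12.8 kcal/mol for the chloro member; the gap is 7.7 kcal/mol, and the lower barrier is the methoxy member's.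

The methoxy member's barrier moves by -8.4 kcal/mol from B3LYP/def2-SVP to B3LYP-D3(BJ)/def2-SVP, the chloro member's by -8.6 kcal/mol; the gap between the two, counted as the chloro member's barrier less the methoxy member's, changes from +7.9 kcal/mol to +7.7 kcal/mol, by 0.2 kcal/mol.

For the 509 pairs counted in this class, which 516 reactions make up, 7.2 kcal/mol is the median size of a barrier's move and 0.3 kcal/mol that of a gap's; eight of ten gaps move by 0.8 kcal/mol or less; among the 349 pairs with a called gap at B3LYP/def2-SVP the order is the same at B3LYP-D3(BJ)/def2-SVP for 322, the other way round for 2 and too close to call for 25; the count holds this pair too.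

With a further pair of the class in view, the gap at B3LYP/def2-SVP carries over to B3LYP-D3(BJ)/def2-SVP as it is, within 0.8 kcal/mol in eight cases of ten; a single barrier is another matter: its median move, 7.2 kcal/mol, is at least twice the gap's, 0.3 kcal/mol; what is counted is how the change of level carries through a pair, not the error of either level.

This pair's gap moves by 0.2 kcal/mol, within the 0.8 kcal/mol that eight of ten keep; and the order stands: the lower barrier is the methoxy member's at B3LYP/def2-SVP and at B3LYP-D3(BJ)/def2-SVP.

How often such an estimate holds was counted on some computed cases of the class; for further cases it may hold less often.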